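Start with what the drawing settles. The reaction as drawn is `C[C:10](=[O:5])[C:2](c1ncco1)=[C:4]=[O:7].[CH2:6]=[O:8]>>C[C:10]1=[C:2](c2ncco2)[C:4](=[O:7])[O:8][CH2:6][O:5]1`. Formaldehyde brings C6 and O8 to the chain O5, C10, C2, C4. O5-C6 and C4-O8 form, and a six-membered ring closes. C2 carries the group that varies: the oxazol-2-yl group in this drawing, an ethyl group in `CC[C:2](=[C:4]=[O:7])[C:10](C)=[O:5]`. C2 forms neither new bond, yet it is joined directly to C4, which does, and to C10.

What could such a change do at C4? The forecaster reasoned that the event would be governed mainly by the electrophilicity of C4. It reasoned that an ethyl group would push electron density into the ketene and leave C4 less eager for the oxygen lone pair. The forecaster argued that the oxazol-2-yl ring would withdraw electron density by induction and conjugation and make C4 a better electrophile. Some stabilisation of the starting ketene by that same conjugation was expected to stand against this, but the forecaster judged the electronic activation to be the dominant factor. The forecaster concluded that the oxazol-2-yl member should have the lower barrier, and it guessed the size of the gap as well.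

Barriers are counted from the separated molecules; unless something else is named they are given in electronic energy, in the gas phase, at ωB97M-V/def2-TZVP//B3LYP-D3(BJ)/def2-SVP. On the order of the two members, the blind forecast that the oxazol-2-yl member would have the lower barrier holds: the barrier in electronic energy above the separated molecules at ωB97M-V/def2-TZVP//B3LYP-D3(BJ)/def2-SVP in the gas phase for the ethyl member, 6.7 kcal/mol, is higher than that for the oxazol-2-yl member, 5.3 kcal/mol. The blind forecast of 1.5 kcal/mol for the gap by which the oxazol-2-yl member would lie below the other, both barriers taken in electronic energy above the separated molecules at ωB97M-V/def2-TZVP//B3LYP-D3(BJ)/def2-SVP in the gas phase, came out 0.1 kcal/mol too large, which counts as a hit. From one member to the other, the barrier in electronic energy above the separated molecules at ωB97M-V/def2-TZVP//B3LYP-D3(BJ)/def2-SVP in the gas phase of the ethyl member lies 1.4 kcal/mol above that of the oxazol-2-yl member.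

What, then, does each transition state look like? Bond orders are Wiberg bond orders in the IAO basis and charges are IAO charges, at B3LYP-D3(BJ)/def2-SVP. C4-O8 ends on C4, the neighbour of C2. How far has it come, and how far has O5-C6? C4-O8 and O5-C6 are about equally far along at the transition state of the oxazol-2-yl member, and O5-C6 and C4-O8 are about equally far along at the transition state of the ethyl member. Across the pair, the two members are about the same in the share of its change in bond order that O5-C6 has made, the share of its change in bond order that C4-O8 has made, the charge on O5, the charge on C6 and the charge on O8, all at the transition state. Where on the path do these structures stand? The transition state is early in both members.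

And C4 itself, the atom beside the varied group? The calculation assigns 0.51 e on C4 at the transition state of the oxazol-2-yl member and 0.49 e on C4 at the transition state of the ethyl member.

Where does each step end? The reaction energy in electronic energy between the separate, relaxed molecules of the two sides at ωB97M-V/def2-TZVP//B3LYP-D3(BJ)/def2-SVP in the gas phase for the ethyl member, -36.1 kcal/mol, is lower than that for the oxazol-2-yl member, -34.8 kcal/mol. One question remains: how far does the difference hang on the method? The barrier in electronic energy above the separated molecules at B3LYP-D3(BJ)/def2-SVP in the gas phase for the oxazol-2-yl member, 0.7 kcal/mol, is lower than that for the ethyl member, 2.4 kcal/mol.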